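The bonds to be made and broken carry the atom labels of the reaction `N#Cc1ccc([C:1](=[O:3])[SiH3:9])cc1>>N#Cc1ccc([C:1][O:3][SiH3:9])cc1`. The step drawn here, read from left to right, is a 1,2-shift of silicon from carbon to oxygen in an acylsilane. Between the labelled atoms, the new bond Si9-O3 forms and Si9-C1 breaks. C1-O3, drawn double in the reactant, drops to a single bond in the product. The reactant is an acylsilane in which C1 is the carbonyl carbon, bonded to O3, to Si9 and to a carbon of a benzene ring. Si9 bears three hydrogens beside C1. The ring carries a cyano group at the position para to C1. In the product, C1 has two neighbours as drawn, the ring carbon and O3, and it bears no hydrogen. This divalent carbon makes the product a carbene. O3, a terminal atom in the reactant, bridges C1 and Si9 in the product. Neither structure carries a formal charge. Every structure stays as optimised in the gas phase; a solvent model changes the energy alone; barriers are told in electronic energy, at B3LYP-D3(BJ)/def2-SVP; the zero of every barrier is the reactant at its lowest located minimum. This step has a barrier of 35.8 kcal/mol in the gas phase and one of 36.9 kcal/mol in a conductor-like polarizable continuum model of acetonitrile; that makes a shift of +1.1 kcal/mol. Among the steps counted for the class, 105 in all, the median shift of the barrier is +1.0 kcal/mol; eight of ten lie between +0.2 kcal/mol and +1.7 kcal/mol; this step belongs to those counted and lies within that span. Turning to a further step of this class, the barrier in the gas phase plus 1.0 kcal/mol serves as the estimate of the one in the conductor-like model of acetonitrile, in most cases within 0.8 kcal/mol (so far does the span reach from its median); such a margin leaves the continuum model's own error aside; the margin of this class is larger than half of its median shift (0.8 kcal/mol against 1.0 kcal/mol): in eight of ten counted steps the barrier shifts the same way, by +0.2 kcal/mol at one end and +1.7 kcal/mol at the other. For the step at hand, 35.8 kcal/mol plus 1.0 kcal/mol gives 36.8 kcal/mol; the barrier computed in the conductor-like model of acetonitrile is 36.9 kcal/mol, so that 0.1 kcal/mol lies between the two, inside the margin; the barrier in the gas phase, left as it is, lies 1.1 kcal/mol from the value computed in the conductor-like model of acetonitrile.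

How often such an estimate holds was counted on some computed cases of the class; for further cases it may hold less often.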